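Trimethylsiloxy member: `C[Si](C)(C)O/[CH:9]=[CH:4]/[CH:5]=[CH2:3].N#C[C:8]#[CH:1]>>C[Si](C)(C)O[C@@H:9]1[CH:4]=[CH:5][CH2:3][CH:1]=[C:8]1C#N`

Ethyl member: `CC/[CH:9]=[CH:4]/[CH:5]=[CH2:3].N#C[C:8]#[CH:1]>>CC[C@@H:9]1[CH:4]=[CH:5][CH2:3][CH:1]=[C:8]1C#N`

As drawn, from left to right, either reaction is a Diels-Alder reaction with an alkyne as the dienophile.

Swap one group on C9 and you go from one drawing to the other: the trimethylsiloxy member has a trimethylsiloxy group there, joined through its oxygen, and the ethyl member has an ethyl group, joined through carbon. The rest of the two reactions is the same. Each diene is an open chain of four carbons, running C9, C4, C5, C3, with double bonds at C4-C9 and C3-C5 and a bare methylene end at C3. The partner in both is a small alkyne: its two triple-bonded carbons are C1, which carries a hydrogen, and C8, which carries a cyano group. Two bonds form, C3-C1 and C9-C8, and these close the ring. C3-C5 and C4-C9 drop to a single bond, and C5-C4 rises to a double bond. C1-C8 goes from triple in the alkyne to double in the product. The changed group therefore sits directly on a reacting atom, one that gains a new bond. Each product is a six-membered ring with two double bonds, C5-C4 and C1-C8. The cyano group stays on C8, and C9, drawn as a stereocentre, keeps its trimethylsiloxy or ethyl group.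

A gap is called only where it is larger than 1.0 kcal/mol; the kind of energy and the medium stay the same throughout: electronic energy, in the gas phase; each structure is the one optimised at B3LYP-D3(BJ)/def2-SVP, whatever the level of its energy; the zero of both barriers is the separated molecules.

At M06-2X/def2-TZVP one finds a barrier of 14.1 kcal/mol for the trimethylsiloxy member and of 17.6 kcal/mol for the ethyl member: the trimethylsiloxy member has the lower barrier, by 3.5 kcal/mol.

The trimethylsiloxy member comes to a barrier of 15.2 kcal/mol at ωB97M-V/def2-TZVP, the ethyl member to one of 18.4 kcal/mol; the gap is 3.2 kcal/mol, and the lower barrier is the trimethylsiloxy member's.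

Going from M06-2X/def2-TZVP to ωB97M-V/def2-TZVP, the barrier of the trimethylsiloxy member moves by +1.1 kcal/mol, that of the ethyl member by +0.8 kcal/mol; with its sign, as the ethyl member's barrier less the trimethylsiloxy member's, the gap reads +3.5 kcal/mol and then +3.2 kcal/mol: a move of 0.3 kcal/mol.

Taking the counted pairs of the class together, 248 pairs of 278 reactions, the same change of level moves a barrier by 0.4 kcal/mol in the median and a pair's gap by 0.2 kcal/mol, sizes without sign; eight of ten gaps move by 0.4 kcal/mol or less; the order that is called at M06-2X/def2-TZVP, in 150 pairs, stands at ωB97M-V/def2-TZVP in 142, is turned round in none and is too close to call in 8; this pair is among those counted.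

Turning to a further pair of the class, the gap at M06-2X/def2-TZVP carries over to ωB97M-V/def2-TZVP as it is, within 0.4 kcal/mol in eight cases of ten; against a gap's 0.2 kcal/mol, a barrier's own median move is 0.4 kcal/mol: twice as much or more; none of these numbers says how accurate either level is.

The gap of this pair moves by 0.3 kcal/mol, which lies within the 0.4 kcal/mol that covers eight cases of ten; the pair's order holds: the trimethylsiloxy member has the lower barrier at M06-2X/def2-TZVP and at ωB97M-V/def2-TZVP.

How often such an estimate holds was counted on some computed cases of the class; for further cases it may hold less often.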